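Question: for the step `[H]/N=[CH:6]/[N+:3]([NH-:7])=[CH2:2]>>[H]/N=[CH:6]/[NH:7][N:3]=[CH2:2]`, describe what happens to the bonds and state how high the barrier comes out at each of the levels applied to it.

Answer. The reactant `[H]/N=[CH:6]/[N+:3](=[CH2:2])[NH-:7]` is built around the positively charged nitrogen N3. Three groups sit on N3: the terminal methylene carbon C2, drawn with a double bond to it; the negatively charged nitrogen N7, which carries one hydrogen; and the carbon C6. C6 in turn bears one hydrogen and a double bond to an imine nitrogen that has a hydrogen of its own. The two formal charges stand on neighbouring atoms, N3 and N7.

In the product `[H]/N=[CH:6]/[NH:7][N:3]=[CH2:2]` both formal charges are gone. The imine-bearing carbon C6 is now attached to N7, and N7 sits between C6 and N3. The step is therefore a shift of the whole imine-carbon group from one nitrogen to its neighbour. N7-C6 forms. C6-N3 breaks. The link between N7 and N3 is kept, and the methylene carbon C2 stays on N3 with a double bond drawn on both sides of the arrow. The hydrogen on N7 and the imine unit on C6 are carried along unchanged.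

Two things are open from the drawing alone. How high is the saddle point of this shift? And how does the answer depend on the level at which the energy is evaluated? The saddle point and the minima on both sides of it were optimised once, and the other levels are single points on those structures. For the conventions, the level is B3LYP-D3(BJ)/def2-SVP in the gas phase and the energies are given in electronic energy, unless something else is named; a barrier is counted from the minimum at the reactant end of the path.

Taking the barriers level by level, the barrier in electronic energy above the minimum at the reactant end of the path in the gas phase, always with the saddle point and the minima on both sides as optimised at B3LYP-D3(BJ)/def2-SVP, comes to 39.8 kcal/mol at B3LYP-D3(BJ)/def2-SVP, 39.2 kcal/mol at B3LYP/def2-SVP, 37.9 kcal/mol at M06-2X/def2-TZVP and 38.3 kcal/mol at ωB97M-V/def2-TZVP.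

The reaction energies come next, in the same order of levels. Between the two minima the geometry's own level has a reaction energy in electronic energy between the minima at the two ends of the path at B3LYP-D3(BJ)/def2-SVP in the gas phase that comes to -35.0 kcal/mol. Leaving out the dispersion term yields a reaction energy in electronic energy between the minima at the two ends of the path at B3LYP/def2-SVP//B3LYP-D3(BJ)/def2-SVP in the gas phase that comes to -35.1 kcal/mol. The third level returns a reaction energy in electronic energy between the minima at the two ends of the path at M06-2X/def2-TZVP//B3LYP-D3(BJ)/def2-SVP in the gas phase that comes to -34.3 kcal/mol. The fourth has a reaction energy in electronic energy between the minima at the two ends of the path at ωB97M-V/def2-TZVP//B3LYP-D3(BJ)/def2-SVP in the gas phase that comes to -34.4 kcal/mol.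

What remains is each shift of the barrier against the level of the geometry. In electronic energy in the gas phase, the change from B3LYP-D3(BJ)/def2-SVP to B3LYP/def2-SVP//B3LYP-D3(BJ)/def2-SVP moves the barrier, counted from the minimum at the reactant end of the path, by 0.6 kcal/mol, which counts as about the same. In electronic energy in the gas phase, the change from B3LYP-D3(BJ)/def2-SVP to M06-2X/def2-TZVP//B3LYP-D3(BJ)/def2-SVP lowers the barrier, counted from the minimum at the reactant end of the path, by 1.8 kcal/mol. In electronic energy in the gas phase, the change from B3LYP-D3(BJ)/def2-SVP to ωB97M-V/def2-TZVP//B3LYP-D3(BJ)/def2-SVP lowers the barrier, counted from the minimum at the reactant end of the path, by 1.5 kcal/mol.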